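`[CH2:3]=[S+:9][O-:4].CN(C)C(=O)[C:7]#[CH:6]`

On the left stand two molecules. In the first, the methylene carbon C3 is double-bonded to S9, and S9 carries O4, with a formal positive charge on sulfur and a formal negative charge on oxygen. In the second, C6 and C7 share a triple bond; C6 bears one hydrogen, and C7 bears the dimethylamide group through its carbonyl carbon. The reaction as drawn is `[CH2:3]=[S+:9][O-:4].CN(C)C(=O)[C:7]#[CH:6]>>CN(C)C(=O)[C:7]1=[CH:6][CH2:3][S:9][O:4]1`.

What happens to these atoms? As drawn, from left to right, this step is a 1,3-dipolar cycloaddition of a sulfine (a thiocarbonyl oxide) to an alkyne. The drawing shows C3-C6 and O4-C7 as new bonds. C3-S9 drops to a single bond. The product is a five-membered ring of C3, S9, O4, C7 and C6, with a double bond between C6 and C7 and the dimethylamide group still on C7.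

What should the structures alone lead one to expect? The forecaster judged the sulfine to be unhindered and the alkyne to be activated. It reasoned that the dipole would not be strongly nucleophilic. It also expected the alkyne to pay for bending during ring closure. The forecaster reasoned that trading two pi bonds for two sigma bonds would make the step strongly exothermic. It expected the weak sulfur-oxygen bond of the ring and the lost charge separation of the sulfine to temper this only slightly.

How high is the climb? What follows is electronic energy at ωB97M-V/def2-TZVP on geometries from B3LYP-D3(BJ)/def2-SVP in the gas phase wherever nothing else is named, with each barrier counted from the separated molecules. For this step the calculation finds a barrier of 18.5 kcal/mol in electronic energy above the separated molecules at ωB97M-V/def2-TZVP//B3LYP-D3(BJ)/def2-SVP in the gas phase. The blind forecast of 14.0 kcal/mol for the barrier in electronic energy above the separated molecules at ωB97M-V/def2-TZVP//B3LYP-D3(BJ)/def2-SVP in the gas phase lies 4.5 kcal/mol under the calculated value.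

How does that number move with the kind of energy? Zero-point energy gives a barrier of 19.6 kcal/mol in electronic energy with zero-point energy above the separated molecules at ωB97M-V/def2-TZVP//B3LYP-D3(BJ)/def2-SVP in the gas phase. Enthalpy brings a barrier of 19.1 kcal/mol in enthalpy above the separated molecules at ωB97M-V/def2-TZVP//B3LYP-D3(BJ)/def2-SVP in the gas phase. Harmonic free energy yields a barrier of 31.7 kcal/mol in free energy (harmonic, 1 atm) above the separated molecules at ωB97M-V/def2-TZVP//B3LYP-D3(BJ)/def2-SVP in the gas phase.

What do soft vibrations do to that last figure? The treatment of low modes after Grimme gives each vibration an entropy between that of a harmonic oscillator and that of a free rotor, the softer the vibration the closer to the rotor, while zero-point energy and enthalpy stay harmonic. With this treatment the climb comes out as a barrier of 32.3 kcal/mol in free energy (low modes after Grimme, 1 atm) above the separated molecules at ωB97M-V/def2-TZVP//B3LYP-D3(BJ)/def2-SVP in the gas phase.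

And the standard state? Harmonic free energy at the other standard state yields a barrier of 29.8 kcal/mol in free energy (harmonic, 1 M) above the separated molecules at ωB97M-V/def2-TZVP//B3LYP-D3(BJ)/def2-SVP in the gas phase. The low-mode treatment at that standard state gives a barrier of 30.4 kcal/mol in free energy (low modes after Grimme, 1 M) above the separated molecules at ωB97M-V/def2-TZVP//B3LYP-D3(BJ)/def2-SVP in the gas phase.

Where does the step lead? The step has a reaction energy in electronic energy between the minima at the two ends of the path at ωB97M-V/def2-TZVP//B3LYP-D3(BJ)/def2-SVP in the gas phase that comes to -44.3 kcal/mol. The same path also shows a reaction energy in electronic energy between the minima at the two ends of the path at B3LYP-D3(BJ)/def2-SVP in the gas phase that comes to -54.8 kcal/mol. The molecules show a reaction energy in electronic energy between the separate, relaxed molecules of the two sides at ωB97M-V/def2-TZVP//B3LYP-D3(BJ)/def2-SVP in the gas phase that comes to -52.5 kcal/mol. The blind forecast of -40.0 kcal/mol for the reaction energy in electronic energy between the separate, relaxed molecules of the two sides at ωB97M-V/def2-TZVP//B3LYP-D3(BJ)/def2-SVP in the gas phase lies 12.5 kcal/mol over the calculated value.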